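The structures as drawn tell which groups sit on the reacting atoms: `CC(C)C/[C:2]([CH-:9][N+:8]#[C:1]C)=[N:6]\C>>CC(C)C[c:2]1[cH:9][n:8][c:1](C)[n:6]1C`.

The step drawn here, read from left to right, is a ring closure of a C-imidoyl nitrile ylide to an imidazole.

What does the reactant hold at its reacting atoms? It is an open chain with no ring, and five atoms of that chain take part: C1, N8, C9, C2 and N6, joined in this sequence. C1 carries a methyl group and is joined to N8 by a triple bond. N8 bears no group of its own, has C9 as its other neighbour and holds the formal positive charge. C9 carries one hydrogen and holds the formal negative charge. C2 is joined to C9 by a single bond and carries the isobutyl group. N6 is joined to C2 by a double bond and carries a methyl group.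

Which atoms become bonded? C1 and N6 are the two ends of this stretch of five atoms. The new bond C1-N6 forms, and it is the one bond that forms. No bond breaks.

What becomes of the links between these two ends? Three of the four change as drawn. C1-N8 drops from a triple bond to a double bond. C2-N6 drops to a single bond. C9-C2 rises to a double bond. The formal charges on N8 and C9 are gone.

What is new in the product? The product `C[c:1]1[n:8][cH:9][c:2](CC(C)C)[n:6]1C` is an imidazole, a five-membered ring closed by the new bond. Its methyl groups stand on the neighbouring ring atoms C1 and N6, C2 bears the isobutyl group, C9 keeps its hydrogen, and N8 bears no group.

B3LYP-D3(BJ)/def2-SVP for energies, geometries and harmonic frequencies alike, an ideal gas at 298.15 K and 1 atm; in this class one molecule passes through the saddle point, and barriers count from the reactant at its lowest located minimum.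

From electronic to Gibbs free energy a barrier adds three changes: zero-point energy, thermal enthalpy, and entropy times minus the temperature.

2.6 kcal/mol in electronic energy, 2.9 kcal/mol in free energy: a correction of +0.3 kcal/mol.

The entropy term alone comes to +1.1 kcal/mol: a single molecule keeps its translation and nearly all its rotation on the way to the saddle point.

Four in five of 43 counted reactions of the class show a correction from +0.2 kcal/mol to +1.1 kcal/mol, median +0.7 kcal/mol; here it lies inside that range.

What to try on a further reaction of the class: add 0.7 kcal/mol, allow a margin of 0.5 kcal/mol; at least four cases in five stayed inside that.

Here: 2.6 kcal/mol plus 0.7 kcal/mol makes 3.3 kcal/mol, against 2.9 kcal/mol computed: 0.4 kcal/mol apart, inside the margin.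

How often such an estimate holds was counted on some computed cases of the class; for further cases it may hold less often.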